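Exam question: how high is the barrier of the step below at each level of theory on one set of optimised structures, and by how much does each level differ from the level that gave those structures?

The structures come first: `C=C(C(=O)OC)/[CH:1]=[CH:9]\[CH:2]=[CH:4]/[CH2:3]C(F)(F)F>>C=C(C(=O)OC)[CH2:1]/[CH:9]=[CH:2]\[CH:4]=[CH:3]\C(F)(F)F`. C3 carries the trifluoromethyl group and two hydrogens, one of which is H3. C1 carries one hydrogen and is bonded to the carbon that bears the ester group and the methylene end. Between C1 and C3 lie C9, C2 and C4, each with one hydrogen. In the reactant, C1 and C9 share a double bond, and so do C2 and C4. In the product, C1 carries two hydrogens, C3 carries one and keeps the trifluoromethyl group. The H3-C1 bond forms and the H3-C3 bond breaks. C3-C4 and C2-C9 each rise to a double bond, while C4-C2 and C9-C1 each drop to a single bond.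

The step drawn here, read from left to right, is a [1,5]-sigmatropic hydrogen shift.

The saddle point and the minima on both sides were optimised at B3LYP-D3(BJ)/def2-SVP in the gas phase, and every other level here is a single point on those structures. What barrier does each level give? What reaction energy does each give? By how much does each barrier differ from that of the level of the structures?

The level is B3LYP-D3(BJ)/def2-SVP in the gas phase and the energies are given in electronic energy, unless something else is named; a barrier is counted from the reactant at its lowest located minimum. The passage of H3 from C3 to C1 costs a barrier of 35.0 kcal/mol in electronic energy above the reactant at its lowest located minimum at B3LYP-D3(BJ)/def2-SVP in the gas phase. The single points start with a barrier of 36.8 kcal/mol in electronic energy above the reactant at its lowest located minimum at B3LYP/6-31G(d)//B3LYP-D3(BJ)/def2-SVP in the gas phase. Next in the series stands a barrier of 36.4 kcal/mol in electronic energy above the reactant at its lowest located minimum at B3LYP-D3(BJ)/6-31G(d)//B3LYP-D3(BJ)/def2-SVP in the gas phase. The calculation then yields a barrier of 32.5 kcal/mol in electronic energy above the reactant at its lowest located minimum at PBE0-D3(BJ)/def2-SVP//B3LYP-D3(BJ)/def2-SVP in the gas phase. The series closes with a barrier of 33.2 kcal/mol in electronic energy above the reactant at its lowest located minimum at PBE0-D3(BJ)/def2-TZVP//B3LYP-D3(BJ)/def2-SVP in the gas phase.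

Now the two ends of the step, reactant and product. Their relation at the level of the structures is a -0.7 kcal/mol reaction energy in electronic energy between the separate, relaxed molecules of the two sides at B3LYP-D3(BJ)/def2-SVP in the gas phase. The single points, in the same sequence, begin with a -1.8 kcal/mol reaction energy in electronic energy between the separate, relaxed molecules of the two sides at B3LYP/6-31G(d)//B3LYP-D3(BJ)/def2-SVP in the gas phase and a -0.9 kcal/mol reaction energy in electronic energy between the separate, relaxed molecules of the two sides at B3LYP-D3(BJ)/6-31G(d)//B3LYP-D3(BJ)/def2-SVP in the gas phase. They end with a -0.6 kcal/mol reaction energy in electronic energy between the separate, relaxed molecules of the two sides at PBE0-D3(BJ)/def2-SVP//B3LYP-D3(BJ)/def2-SVP in the gas phase and a -0.6 kcal/mol reaction energy in electronic energy between the separate, relaxed molecules of the two sides at PBE0-D3(BJ)/def2-TZVP//B3LYP-D3(BJ)/def2-SVP in the gas phase.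

The remaining question concerns each barrier against that of the level of the structures, taken in the same sequence. For the first single point, in electronic energy in the gas phase, the change from B3LYP-D3(BJ)/def2-SVP to B3LYP/6-31G(d)//B3LYP-D3(BJ)/def2-SVP raises the barrier, counted from the reactant at its lowest located minimum, by 1.8 kcal/mol. For the second, in electronic energy in the gas phase, the change from B3LYP-D3(BJ)/def2-SVP to B3LYP-D3(BJ)/6-31G(d)//B3LYP-D3(BJ)/def2-SVP raises the barrier, counted from the reactant at its lowest located minimum, by 1.4 kcal/mol. For the third, in electronic energy in the gas phase, the change from B3LYP-D3(BJ)/def2-SVP to PBE0-D3(BJ)/def2-SVP//B3LYP-D3(BJ)/def2-SVP lowers the barrier, counted from the reactant at its lowest located minimum, by 2.5 kcal/mol. For the fourth, in electronic energy in the gas phase, the change from B3LYP-D3(BJ)/def2-SVP to PBE0-D3(BJ)/def2-TZVP//B3LYP-D3(BJ)/def2-SVP lowers the barrier, counted from the reactant at its lowest located minimum, by 1.7 kcal/mol.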